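`C[C:2](C)([S@+:5](c1ccc(Br)cc1)[CH2-:3])[CH3:9]`

The bonds to be made and broken are H9-C3, H9-C9 and C2-S5, and you read them off `C[C:2](C)([S@+:5](c1ccc(Br)cc1)[CH2-:3])[CH3:9]>>Brc1ccc([S:5][CH3:3])cc1.C[C:2](C)=[CH2:9]`. The step drawn here, read from left to right, is an alpha',beta elimination of a free sulfonium ylide over five centres, the ylide carbon taking the beta hydrogen, giving an alkene and a sulfide. What is the reactant? It is `[CH2-:3][S@@+:5](c1ccc(Br)cc1)[C:2](C)(C)[CH3:9]`, a neutral molecule with two formal charges: plus on S5, minus on C3. S5 bears three carbon groups: the methylene C3, the para-bromophenyl ring, and C2, the central carbon of a tert-butyl group. Which hydrogen is involved? H9 is bonded to C9, one of the three methyl carbons on C2. Which bond forms? H9-C3. Which bonds break? H9-C9 and C2-S5. What do you get? Two molecules. In the sulfide `[CH3:3][S:5]c1ccc(Br)cc1`, C3 is a methyl carbon holding the former H9, and S5 is neutral, with two carbon groups. In the alkene `[CH2:9]=[C:2](C)C`, C2 and C9 share a new double bond, and C9 is a methylene end. In this class one molecule passes through the saddle point; level, geometries and harmonic frequencies: B3LYP-D3(BJ)/def2-SVP, gas phase; both barriers count from the reactant at its lowest located minimum. Vibrations keep half a quantum each even at absolute zero: the zero-point energy; its change on the way to the saddle point goes into the barrier. This step shows 9.4 kcal/mol as electronic barrier and 7.5 kcal/mol with zero-point energy, hence a correction of -1.9 kcal/mol. 62 of this class's steps give a median correction of -2.2 kcal/mol; their middle four fifths span -2.4 kcal/mol to -1.9 kcal/mol; the step told here lies at the upper end of that range. The class's lesson for a further step: electronic barrier less 2.2 kcal/mol for the barrier with zero-point energy; a margin of 0.3 kcal/mol covered at least four in five counted steps. For this step the median correction gives 7.2 kcal/mol, the computed barrier 7.5 kcal/mol: a gap of 0.3 kcal/mol, inside the margin. This step's electronic barrier is better taken from ωB97M-V/def2-TZVP, which on the same geometries gives 19.1 kcal/mol.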